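The part that moves is what I want your eye on, the central bond in each drawing below. Each shows a rotation about the bond between two aromatic rings, through the plane. Each route begins and ends on the same drawing, with every bond kept. Both geometries and energies were computed with OrbMol v2, which is a neural network potential. Look first at the atoms flanking each axis, then at what hangs further out.

Start with `C(C)(C)Sc1s[c:2]([C:8](=O)O)[c:6](-[c:5]2[cH:7]ccc[c:1]2O)[c:3]1C#N`, compound P. Its moving part, C6-C5, ties a thiophene ring to a benzene ring, and the thiophene also carries an isopropyl group through a sulfur atom, on the carbon next to its ring sulfur. Around C6-C5 of compound P, C2 bears an acyl carbon, C3 bears a cyano group, C1 bears a hydroxy group and C7 bears a hydrogen. The acyl carbon C8 belongs to a carboxylic acid. Going through the plane brings C2 of compound P past C7 and C3 past C1.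

Next comes `c1cc(ccc1C(=O)N)-n1[n:15][c:10](-[c:14]2[c:9](c(c3c([cH:13]2)c(cc(=O)o3)C)-c2nn(cc2C=O)-c2ccc(C(N)=O)cc2)[OH:11])[c:12](c1)C=O`, compound Q. Here C14-C10 ties a pyrazole ring to the benzene half of a coumarin, which holds a methyl group on its lactone ring and a second pyrazole on the far side of the hydroxy-bearing carbon. Both pyrazoles carry an aldehyde, and each has a para-carbamoylphenyl group on a ring nitrogen. Around C14-C10 of compound Q, C9 bears a hydroxy group, C13 bears a hydrogen, C12 bears an acyl carbon and N15 is bare. At the saddle point C9 of compound Q faces N15 and C13 faces C12.

Last is `[nH]1c(c[c:21]([c:19](-[c:24]2[cH:16]c(s[c:22]2[C:18](O)=O)-c2ccccc2)[n:20]1)-[c:23]1ccc(cc1)C)=O`, compound R. Its moving part, C19-C24, ties a pyridazinone ring to a thiophene ring that bears a phenyl group on the carbon next to C16. Next to the axis of compound R, N20 is bare, C21 bears an aryl ring, C16 bears a hydrogen and C22 bears an acyl carbon. The aryl ring is a para-tolyl group attached through C23, and the acyl carbon C18 belongs to a carboxylic acid. In the flat form of compound R C21 lines up with C16, and N20 with C22.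

How do these barriers rank?

The numbers ahead all trace back to one reference method. The potential aims to copy ωB97M-V with def2-TZVPD. Read each figure against a common origin. Gas-phase electronic energy is meant, measured from the starting form. The first route climbs to a saddle point 19.8 kcal/mol above the start for compound P. A single starting conformer stands behind each barrier. The twist of one ring against the other of compound P moves from about 60° through 3° at the saddle point to about 65°. The group joined through C2-C8 of compound P turns as well. Where C2 of compound P passes C7, the nearest approach is C8···H7 at 2.22 Å. End minus start of compound P is 0.5 kcal/mol, too little to call one the lower.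

The second route crosses a 1.6 kcal/mol barrier for compound Q. The twist of one ring against the other of compound Q moves from about 30° through 0° in the transition structure to about 25°. Where C9 of compound Q passes N15, H11···N15 closes to 1.70 Å in the transition state. The end minus the start of compound Q is 0.5 kcal/mol, too little to call one the lower.

The third route makes a climb of 7.9 kcal/mol to the saddle point for compound R. The angle between the two ring planes of compound R reads 2° in the transition state, against about 60° at the start and about 70° at the end. The group joined through C23-C21 of compound R turns as well. C22-C18 of compound R turns as well on the way. Where C21 of compound R passes C16, the nearest approach is C23···H16 at 2.35 Å. End minus start of compound R comes to 0.2 kcal/mol, and the two count as level.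

With the routes laid out, a word on coverage. One way over the top was found per molecule, and more may exist. Put side by side, the figures answer my question. Ranked by rising barrier: compound Q, compound R, compound P. Read that order with the full drawings beside you. These molecules differ in more than the groups next to the axis.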